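What can be read off the drawings before any number is asked for? In `C[CH:8]=[O:9].C[CH:1](C)[CH2:4][OH:2]>>C[CH:8]([OH:9])[CH:1](C)C.[O:2]=[CH2:4]` the alcohol `C[CH:1](C)[CH2:4][OH:2]` meets the aldehyde `C[CH:8]=[O:9]`. C1 bears two methyl groups and is bonded to C4, which bears O2 and, through it, H2. On the other side C8 is the aldehyde carbon, doubly bonded to O9. Between reactants and products C1-C8 forms and H2-O9 forms, C1-C4 breaks and O2-H2 breaks. C4-O2 rises to a double bond, giving `C=O`, and C8-O9 drops to a single bond. The reacting atoms make a ring of six at the saddle point.

What is changed? Only the group on C8: methyl in one member, hydroxymethyl in the other, where the aldehyde is `[O:9]=[CH:8]CO`. The group sits directly on an atom that receives a new bond, and next to O9, which receives H2.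

What would one make of that without a calculation? The forecaster reasoned that a methyl group should feed electron density to C8 and should work against negative charge gathering on O9. It reasoned that the oxygen of the hydroxymethyl group would pull density away, would make C8 more receptive to C1, and would steady the charge on O9. The forecaster thought that the extra hydroxyl could also lean toward O2 or O9 at the saddle point, though it expected part of that gain to be present in the aldehyde beforehand. The forecaster expected the hydroxymethyl member to have the lower barrier, by a margin it judged to be small.

Before a barrier can be quoted its convention has to be known: energies are given in electronic energy at B3LYP-D3/TZVP in the gas phase, unless something else is named, and a barrier is counted from the separate reactants, each as the data set optimised it on its own. The energies are the RGD1 data set's own, at B3LYP-D3/TZVP; the set assigned each saddle point to its reaction with a trained classifier and reports no path followed from any of them at a DFT level; bond orders and charges are ours, at B3LYP-D3(BJ)/def2-SVP on the data set's geometries. As to which member has which barrier, the blind forecast that the hydroxymethyl member would have the lower barrier does not hold: the barrier in electronic energy at B3LYP-D3/TZVP in the gas phase (above the separate reactants, each as the data set optimised it on its own) for the methyl member, 69.3 kcal/mol, is lower than that for the hydroxymethyl member, 70.6 kcal/mol. The blind forecast of 2.0 kcal/mol for the gap by which the hydroxymethyl member would lie below the other, both barriers taken in electronic energy at B3LYP-D3/TZVP in the gas phase (above the separate reactants, each as the data set optimised it on its own), came out 3.3 kcal/mol too large. Read from one member to the other, the barrier in electronic energy at B3LYP-D3/TZVP in the gas phase (above the separate reactants, each as the data set optimised it on its own) of the hydroxymethyl member lies 1.3 kcal/mol above that of the methyl member.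

What has to be known about the two saddle points? A yardstick comes before anything else: the bond orders are of Wiberg's kind, in the IAO basis and the charges are IAO charges, at B3LYP-D3(BJ)/def2-SVP on the data set's geometries. The group stands on C8. The bond to ask about is C1-C8, and with it C1-C4 and the carbon charges: the two members are about the same in the share of its change in bond order that C1-C8 has made, the share of its change in bond order that C1-C4 has made, the charge on C1, the charge on C4, the charge on H2 and the charge on C8, all at the transition state. On position, the transition state is central in both members.

What about the hydrogen between the two oxygens? For the new bond to O9, the share of its change in bond order that H2-O9 has made at the transition state of the methyl member, 51%, is smaller than that at the transition state of the hydroxymethyl member, 67%. For the bond that gives H2 up, the share of its change in bond order that O2-H2 has made at the transition state of the methyl member, 52%, is smaller than that at the transition state of the hydroxymethyl member, 68%. Within the hydroxymethyl member, O2-H2 and H2-O9 are about equally far along at the transition state of the hydroxymethyl member, and at the transition state of the hydroxymethyl member, C1-C8 is less advanced than H2-O9.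

Where does each step come out in energy? The computed answer is that the reaction energy in electronic energy at B3LYP-D3/TZVP in the gas phase (between the molecules of the two sides, each as the data set optimised it on its own) for the hydroxymethyl member, 5.0 kcal/mol, is lower than that for the methyl member, 6.8 kcal/mol.

That leaves the two oxygens. On the formaldehyde side, the charge on O2 at the transition state of the hydroxymethyl member, -0.50 e, is more negative than that at the transition state of the methyl member, -0.44 e. On the aldehyde side, the charge on O9 at the transition state of the hydroxymethyl member, -0.39 e, is more positive than that at the transition state of the methyl member, -0.44 e. Which charge on O9 goes with which barrier?

In this pair the lower barrier in electronic energy at B3LYP-D3/TZVP in the gas phase goes with the more negative charge on O9 at the transition state.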